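How high is the barrier of this step, and what should I allow for on the next one of its kind?

Let us begin with the drawing, `C=C[C:6]#[N+:4][O-:5].CCS(=O)(=O)[C:2]#[N:7]>>C=C[c:6]1[n:4][o:5][c:2](S(=O)(=O)CC)[n:7]1`, and with the groups that sit on and next to the reacting atoms. The step drawn here, read from left to right, is a 1,3-dipolar cycloaddition of a nitrile oxide to a nitrile.

Take the left-hand molecule, `C=C[C:6]#[N+:4][O-:5]`. Its reacting part is a row of three atoms, C6, N4 and O5. C6 is triply bonded to N4, N4 carries a formal positive charge, and O5, singly bonded to N4, carries a formal negative charge. A vinyl group sits on C6 and is the only substituent of this nitrile oxide; O5 bears nothing further. The two carbons of the vinyl group lie outside the labelled atoms.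

The other molecule, `CCS(=O)(=O)[C:2]#[N:7]`, has C2 triply bonded to N7. An ethylsulfonyl group sits on C2, joined through its sulfur, which also carries two doubly bonded oxygens and an ethyl chain. N7 is the end of the nitrile and bears no substituent. So C6 and O5 are the ends of a three-atom unit, and C2 and N7 are the ends of a two-atom unit.

Two bonds form to join them. C6-N7 is a new bond between the carbon of the nitrile oxide and the nitrogen of the nitrile, and O5-C2 is a new bond between the oxygen of the nitrile oxide and the carbon of the nitrile. Each of C6-N4 and N7-C2 is a triple bond as drawn in its reactant and a double bond in a drawing of the product with alternating bonds.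

The product, `C=C[c:6]1[n:4][o:5][c:2](S(=O)(=O)CC)[n:7]1`, holds a new five-membered ring of two carbons, two nitrogens and one oxygen. It is neutral as drawn, with the formal charges on N4 and O5 gone, and C6 bears the vinyl group and C2 the ethylsulfonyl group.

On geometries from B3LYP-D3(BJ)/def2-SVP throughout: electronic energies in the gas phase, with barriers from the separated molecules. At B3LYP-D3(BJ)/def2-SVP this step's barrier is 3.6 kcal/mol, at B3LYP-D3(BJ)/def2-TZVP 7.3 kcal/mol: a move by +3.7 kcal/mol. That move has a median of +2.6 kcal/mol in its class (56 steps computed alike) and runs from +1.9 kcal/mol to +3.4 kcal/mol in eight of ten: this step lies over the upper end of that span. Add the class's median to a barrier at B3LYP-D3(BJ)/def2-SVP: in eight of ten or more of these steps the sum lay within 0.8 kcal/mol of the barrier at B3LYP-D3(BJ)/def2-TZVP; on a next step of the class allow for as much. For this step the sum did not come within the allowance: 6.2 kcal/mol, 1.1 kcal/mol from its barrier at B3LYP-D3(BJ)/def2-TZVP; taken as it is, the barrier at B3LYP-D3(BJ)/def2-SVP misses that at B3LYP-D3(BJ)/def2-TZVP by 3.7 kcal/mol; this step is one of the 56 steps counted.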